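The forecaster saw the structures and the bonds that change; it saw no number of the calculation. The step as drawn is `CCC(=O)[N-:7][N+:4](C)=[CH2:5].C[Se][CH:1]=[CH2:9]>>CCC(=O)[N:7]1[N:4](C)[CH2:5][CH2:9][C@@H:1]1[Se]C`. As drawn, from left to right, this step is a 1,3-dipolar cycloaddition of an azomethine imine to an alkene. Partner A is `[CH2:5]=[N+:4](C)[N-:7]C(=O)CC`, which bears N4, C5 and N7, and partner B is `[CH2:9]=[CH:1][Se]C`, which bears C1 and C9. In partner A, N4 bears a formal positive charge, a methyl group and the methylene end C5. N7 bears a formal negative charge and the propanoyl group. In partner B, C1 bears the methylseleno group and C9 is the terminal carbon. C5-C9 and N7-C1 form, C5-N4 drops to a single bond, and C9-C1 drops to a single bond. The product `CCC(=O)N1[C@@H]([Se]C)CCN1C` holds a five-membered ring with two adjacent nitrogens.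

The forecaster reasoned that the propanoyl group delocalizes the charge on N7 and leaves C5 electrophilic. It reasoned that the selenium lone pair pushes electron density onto C9. C9 would then attack C5 as the main contact, and N7-C1 would trail it. C5-C9 should therefore be fairly short at the transition state, and N7-C1 should be much longer. The forecaster argued that the dipole must pyramidalize at both termini and that the alkene must deform. It reasoned that bringing two molecules together costs entropy, so the free-energy barrier should carry that cost as well. The forecaster concluded that both forming bonds would remain well beyond their final single-bond values, so the transition state should lie early.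

The calculated path comes next. The path has a single stage, and its saddle point has a single imaginary frequency of 361i cm-1. The optimised geometry shows C5-C9 measuring 2.10 Å at the transition state; the forecast of 2.15 Å for C5-C9 was 0.05 Å too long, which counts as a hit. The other contact shows N7-C1 measuring 2.38 Å. The forecast of 2.50 Å for N7-C1 was 0.12 Å too long, which counts as a hit. The closed ring has C5-C9 measuring 1.55 Å at the product end of the path and N7-C1 measuring 1.45 Å.

How far have the bonds come at the saddle point? Charges are IAO charges and bond orders are Wiberg bond orders in the IAO basis, at B3LYP-D3(BJ)/def2-SVP. The structure carries C5-C9 with a bond order of 0.43 at the transition state and N7-C1 with a bond order of 0.25. The remaining pair of changing bonds shows C5-N4 with a bond order of 1.34 and C9-C1 with a bond order of 1.54. C5-C9 stands at 43% of its change in bond order, and N7-C1 stands at 24% of its change in bond order. The path has a synchronicity of 0.71 at the transition state. Of the stretching of the two forming bonds in the imaginary mode, C5-C9 makes up 74%. The two forming bonds have made 33% of their change in bond order on average at the transition state. Concerning the place of the saddle point on the path, the blind forecast that the transition state would be early holds: the transition state is early.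

The energies of the step remain. What follows is free energy (harmonic, 1 atm) at ωB97M-V/def2-TZVP on geometries from B3LYP-D3(BJ)/def2-SVP in the gas phase, with each barrier counted from the separated molecules, wherever nothing else is named. The two molecules meet in a ring closure with a reaction energy of -32.4 kcal/mol in free energy (harmonic, 1 atm) between the separate, relaxed molecules of the two sides at ωB97M-V/def2-TZVP//B3LYP-D3(BJ)/def2-SVP in the gas phase. The cost of reaching the saddle point divides between the partners: the electronic distortion energy of partner B at B3LYP-D3(BJ)/def2-SVP in the gas phase, 11.1 kcal/mol, is smaller than that of partner A, 15.2 kcal/mol. The 15.2 kcal/mol of electronic energy to distort partner A, the 11.1 kcal/mol of electronic energy to distort partner B and the electronic interaction energy of -22.9 kcal/mol between them add up to the barrier of 3.4 kcal/mol in electronic energy above the separated molecules at B3LYP-D3(BJ)/def2-SVP in the gas phase. For the step itself the calculation gives a barrier of 23.7 kcal/mol in free energy (harmonic, 1 atm) above the separated molecules at ωB97M-V/def2-TZVP//B3LYP-D3(BJ)/def2-SVP in the gas phase. The blind forecast of 23.0 kcal/mol for the barrier in free energy (harmonic, 1 atm) above the separated molecules at ωB97M-V/def2-TZVP//B3LYP-D3(BJ)/def2-SVP in the gas phase was 0.7 kcal/mol too low, which counts as a hit.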